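`FC(F)(F)[C:1]#[N+:4][O-:3].CO/[CH:6]=[CH:5]/C#N`

The trifluoromethyl group sits directly on C1, the carbon end of the nitrile oxide `FC(F)(F)[C:1]#[N+:4][O-:3]`, and N4 is the only other atom bonded to that carbon. The chain of this partner runs from C1 through N4 to O3: C1 is triply bonded to N4, N4 bears a formal positive charge and O3 a formal negative charge. The other partner, `CO/[CH:6]=[CH:5]/C#N`, is an alkene with one substituent on each carbon: a methoxy group on C6 and a cyano group on C5, drawn on opposite sides of the double bond. Each of these two carbons also carries one hydrogen. The step as drawn is `FC(F)(F)[C:1]#[N+:4][O-:3].CO/[CH:6]=[CH:5]/C#N>>CO[C@@H:6]1[O:3][N:4]=[C:1](C(F)(F)F)[C@H:5]1C#N`.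

Reading the labels across the arrow, C1 meets C5 and O3 meets C6. C1-C5 is a new bond, and it links the carbon bearing the trifluoromethyl group to the carbon bearing the cyano group. O3-C6 is a new bond too, and it places O3 on the carbon that already holds the methoxy group, so C6 in the product carries two oxygens, one hydrogen and C5. C5-C6 drops to a single bond. C1-N4 is drawn as a triple bond on the left of the arrow and as a double bond on the right. The formal charges on N4 and O3 are gone in the product. The atoms O3, N4, C1, C5 and C6 make up a five-membered ring as drawn, with O3 bonded to both N4 and C6. The cyano and trifluoromethyl groups end up on neighbouring ring atoms, C5 and C1. In the product C5 and C6 are stereocentres, each drawn with a defined configuration. At the saddle point the reacting atoms form a ring of five atoms. How high is the barrier of this step?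

Energies are electronic, at B3LYP-D3(BJ)/def2-SVP; the barrier is counted from the complex of the two partners; each number in a solvent rests on single points at the gas-phase geometries and is set against the gas phase; 0.5 kcal/mol or less counts as about the same. The calculation gives this step a barrier of 12.9 kcal/mol in the gas phase. In the conductor-like model acetonitrile lowers the barrier by 0.3 kcal/mol and toluene lowers it by 0.1 kcal/mol: both count as about the same as in the gas phase. In SMD acetonitrile lowers the barrier by 0.1 kcal/mol and toluene raises it by 0.5 kcal/mol: both count as about the same as in the gas phase. For toluene SMD leaves the barrier 0.6 kcal/mol above the conductor-like model's, the larger of the two gaps between the models. Charges are IAO charges. The labelled atoms are C1, the carbon bearing the trifluoromethyl group, N4 and O3 of the nitrile oxide, and C5 and C6 of the alkene as drawn, where C1-C5 and O3-C6 are new bonds, C5-C6 drops to a single bond and C1-N4 drops from a triple to a double bond. The labelled atoms bear 0.15 e less charge, whatever its sign, at the transition state than at the reactant end of the path. Of every 100 of the 7,221 steps computed alike whose labelled atoms bear over 0.10 e less charge, signs aside, at the transition state, acetonitrile in the conductor-like model lowers the barrier in 31, leaves it about the same in 37 and raises it in 32: this step is one of the 37 with about the same barrier; in SMD acetonitrile leaves this step's barrier about the same.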